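`[CH:1]#[N+:4][CH2-:9].CC(=O)N[C:5](C)=[CH2:8]`

C5 of `CC(=O)N[C:5](C)=[CH2:8]` carries a methyl group and the nitrogen of an acetamide unit, and C8, at the other end of its carbon-carbon double bond, is a terminal methylene carbon with two hydrogens. The amide nitrogen bears one hydrogen and an acetyl group, and the acetyl group holds the second methyl group of the molecule. The other molecule, `[CH:1]#[N+:4][CH2-:9]`, is a chain of three heavy atoms, C1, N4 and C9. C1 carries one hydrogen and is triple-bonded to N4, which has a formal positive charge. C9 is a methylene carbon with a formal negative charge, bonded to N4. The hydrogens are the only groups on this chain, and each molecule is neutral overall. In the reaction `[CH:1]#[N+:4][CH2-:9].CC(=O)N[C:5](C)=[CH2:8]>>CC(=O)N[C@@:5]1(C)[CH2:9][N:4]=[CH:1][CH2:8]1`, the two ends of the chain add across the double bond of the second molecule: C1-C8 forms at the unsubstituted methylene end, C9-C5 forms at the substituted carbon, and C8-C5 drops to a single bond. The product `CC(=O)N[C@@:5]1(C)[CH2:9][N:4]=[CH:1][CH2:8]1` contains a five-membered ring of four carbon atoms and one nitrogen atom. Going round this ring, the sequence is C5, C9, N4, C1, C8 and back to C5. N4 and C1 are joined by a double bond in the product, and C1 keeps its hydrogen. C8 and C9 are ring methylene carbons, C8 lying between C1 and C5 and C9 between N4 and C5. C5 keeps its methyl group and the acetamide nitrogen, and with C8 and C9 as its two ring neighbours it is a stereocentre, drawn with one configuration. A card of this reaction's class is counted over 30 reactions that we have computed ourselves, each with a path that joins its two ends; each is, as drawn, a 1,3-dipolar cycloaddition of a nitrile ylide to an alkene; all of them are computed here along the path that bonds the substituted carbon of the alkene to the ylide carbon of the dipole, and pair a nitrile ylide with a 1,1-disubstituted alkene or a monosubstituted alkene. A barrier counts from the separated molecules; all energies are electronic, at ωB97M-V/def2-TZVP//B3LYP-D3(BJ)/def2-SVP in the gas phase. The card's median barrier is 5.5 kcal/mol, and eight of ten of its barriers lie between -1.1 kcal/mol and 11.5 kcal/mol. With each member left out in turn, the median of the others misses its barrier by 4.8 kcal/mol on the mean and comes within two kcal/mol for 17% of them. This reaction's own estimate, made without it, is 5.0 kcal/mol. Its calculated barrier is 9.5 kcal/mol. That lies inside the span of the card's middle eight tenths. At 4.5 kcal/mol too low, the estimate's miss is about as large as the card's mean error of 4.8 kcal/mol. At the saddle point, for C1-C8 eight of ten of the card's reactions have 2.30 Å to 2.39 Å, the card estimates 2.34 Å, and the calculation gives 2.34 Å; for C9-C5 eight of ten of the card's reactions have 2.47 Å to 2.79 Å, the card estimates 2.59 Å, and the calculation gives 2.50 Å. By how far its bonds have changed, this is an early transition state.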